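`O=[N+]([O-])/[CH:3]=[CH:6]/[CH:5]=[CH2:8].COC(=O)[CH:9]=[CH2:4]`

A nitro group sits on C3, at one end of the carbon chain C3, C6, C5, C8, and a methoxycarbonyl group sits on C9 of the alkene C4-C9, in the reaction `O=[N+]([O-])/[CH:3]=[CH:6]/[CH:5]=[CH2:8].COC(=O)[CH:9]=[CH2:4]>>COC(=O)[C@H:9]1[C@H:3]([N+](=O)[O-])[CH:6]=[CH:5][CH2:8][CH2:4]1`. The step drawn here, read from left to right, is a Diels-Alder reaction. The left side holds two molecules. One is a conjugated diene, with the double bonds C3-C6 and C5-C8 joined through the single bond C5-C6; C8 is its methylene end, and C3 carries one hydrogen beside the nitro group. The other is methyl acrylate, whose methylene end is C4 and whose C9 carries one hydrogen beside the ester group. The right side holds one molecule, a cyclohexene with the ring atoms C3, C6, C5, C8, C4 and C9. New on the product side are the single bonds C8-C4 and C3-C9. C3-C6 drops to a single bond, C5-C8 drops to a single bond, and C4-C9 drops to a single bond. C5-C6 rises to a double bond, the one double bond of the ring. The nitro group and the ester group stand on neighbouring ring atoms, and both of these carbons are stereocentres with a defined configuration in the drawing. Both levels are run on one set of geometries, from B3LYP-D3(BJ)/def2-SVP; reaction energies are differences between the separate, relaxed molecules of the two sides; all energies are electronic energies in the gas phase. From M06-2X/def2-TZVP to ωB97M-V/def2-TZVP this step's reaction energy goes from -46.3 kcal/mol to -48.5 kcal/mol, a shift of -2.2 kcal/mol. In this class, with 4,069 steps counted, the shift has its median at -2.7 kcal/mol; -4.1 kcal/mol to -1.8 kcal/mol holds eight of ten; among those counted, this step lies inside that span. As to a further step of the class, the estimate of the reaction energy at ωB97M-V/def2-TZVP is the value at M06-2X/def2-TZVP less 2.7 kcal/mol, allowing 1.4 kcal/mol, that span's farthest reach from its median; the margin is on the shift between the two levels alone, not on how accurate either level is. For this step the rule yields -46.3 kcal/mol less 2.7 kcal/mol, that is -49.0 kcal/mol; the value computed at ωB97M-V/def2-TZVP is -48.5 kcal/mol, 0.5 kcal/mol away, inside the margin.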